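`Cc1cc(-c2ccco2)c[n:9][c:6]1[N:8]=[N+:7]=[N-:4]`

Start with what you can see on the drawing. The azide chain N8, N7, N4 hangs on C6, and C6 stands next to the ring nitrogen N9. The other ring neighbour of C6 carries a methyl group, and a furyl group sits one carbon away from N9. Here is the whole step: `Cc1cc(-c2ccco2)c[n:9][c:6]1[N:8]=[N+:7]=[N-:4]>>Cc1cc(-c2ccco2)c[n:9]2[c:6]1[n:8][n:7][n:4]2`.

As drawn, from left to right, this step is an azide-tetrazole ring closure.

What has to change? The N9-N4 bond forms, and no drawn bond breaks. The product carries a five-membered ring of four nitrogens and one carbon, fused to the six-membered ring.

What would you predict from the structures alone? The forecaster reasoned that the azide must bend from its near-linear shape. It pictured N4 swinging over the lone pair of N9. The forecaster expected the closure to be accessible. It judged that the methyl and furyl groups should matter only somewhat. The forecaster expected the product to lie below the reactant by a small margin.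

So how high is the pass? For everything that comes now, energies are given in electronic energy at ωB97M-V/def2-TZVP//B3LYP-D3(BJ)/def2-SVP in the gas phase and a barrier is counted from the reactant at its lowest located minimum, unless something else is named. The calculation gives a barrier of 19.5 kcal/mol at ωB97M-V/def2-TZVP//B3LYP-D3(BJ)/def2-SVP in the gas phase, in electronic energy, above the reactant at its lowest located minimum. On the height of that saddle point, the blind forecast of 23.0 kcal/mol for the barrier in electronic energy above the reactant at its lowest located minimum at ωB97M-V/def2-TZVP//B3LYP-D3(BJ)/def2-SVP in the gas phase was 3.5 kcal/mol too high.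

Is that the only number you can quote? Next comes a barrier of 19.0 kcal/mol at ωB97M-V/def2-TZVP//B3LYP-D3(BJ)/def2-SVP in the gas phase, in electronic energy with zero-point energy, above the reactant at its lowest located minimum. Enthalpy brings a barrier of 18.4 kcal/mol at ωB97M-V/def2-TZVP//B3LYP-D3(BJ)/def2-SVP in the gas phase, in enthalpy, above the reactant at its lowest located minimum. At the geometry's own level the same step tells you that going from electronic energy to enthalpy at B3LYP-D3(BJ)/def2-SVP in the gas phase lowers the barrier, counted from the reactant at its lowest located minimum, by 1.1 kcal/mol.

The free energy of activation is the difference in Gibbs free energy between the saddle point and the reactant, the quantity that enters the rate of the step. Here you find a barrier of 19.9 kcal/mol at ωB97M-V/def2-TZVP//B3LYP-D3(BJ)/def2-SVP in the gas phase, in free energy (harmonic, 1 atm), above the reactant at its lowest located minimum. Treat the low modes differently and you reach a barrier of 19.7 kcal/mol at ωB97M-V/def2-TZVP//B3LYP-D3(BJ)/def2-SVP in the gas phase, in free energy (low modes after Grimme, 1 atm), above the reactant at its lowest located minimum. And the standard state? The harmonic treatment then has a barrier of 19.9 kcal/mol at ωB97M-V/def2-TZVP//B3LYP-D3(BJ)/def2-SVP in the gas phase, in free energy (harmonic, 1 M), above the reactant at its lowest located minimum. The low-mode treatment has a barrier of 19.7 kcal/mol at ωB97M-V/def2-TZVP//B3LYP-D3(BJ)/def2-SVP in the gas phase, in free energy (low modes after Grimme, 1 M), above the reactant at its lowest located minimum.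

Now keep the structures and change the method. Keeping the structures of the saddle point and of the minima on both sides as B3LYP-D3(BJ)/def2-SVP gave them, the barrier in electronic energy above the reactant at its lowest located minimum in the gas phase is 20.0 kcal/mol at B3LYP-D3(BJ)/def2-SVP, 20.8 kcal/mol at M06-2X/6-31G(d), 19.5 kcal/mol at PBE0-D3(BJ)/def2-TZVP and 19.5 kcal/mol at ωB97M-V/def2-TZVP. How far does each method move the number? Set against B3LYP-D3(BJ)/def2-SVP, M06-2X/6-31G(d)//B3LYP-D3(BJ)/def2-SVP moves the barrier, counted from the reactant at its lowest located minimum, by 0.8 kcal/mol: the two values count as about the same; both barriers are in electronic energy in the gas phase. In the same way, set against B3LYP-D3(BJ)/def2-SVP, PBE0-D3(BJ)/def2-TZVP//B3LYP-D3(BJ)/def2-SVP moves the barrier, counted from the reactant at its lowest located minimum, by 0.5 kcal/mol: the two values count as about the same; both barriers are in electronic energy in the gas phase.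

Where does the step lead? The path ends with a -5.9 kcal/mol reaction energy at ωB97M-V/def2-TZVP//B3LYP-D3(BJ)/def2-SVP in the gas phase, in electronic energy, between the minima at the two ends of the path. The geometry's own level finds a 0.3 kcal/mol reaction energy at B3LYP-D3(BJ)/def2-SVP in the gas phase, in electronic energy, between the minima at the two ends of the path. You also get a -5.8 kcal/mol reaction energy at ωB97M-V/def2-TZVP//B3LYP-D3(BJ)/def2-SVP in the gas phase, in electronic energy, between the reactant and the product, each at its lowest located minimum. The blind forecast of -5.0 kcal/mol for the reaction energy in electronic energy between the reactant and the product, each at its lowest located minimum at ωB97M-V/def2-TZVP//B3LYP-D3(BJ)/def2-SVP in the gas phase was 0.8 kcal/mol too high, which counts as a hit.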